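What could the forecaster see? Two drawn molecules, the atoms that react, and the bonds that change. What could it not see? Any length, any charge, any energy. I start from the same place.

Partner A is `[CH2:6]=[CH:1]SCC`, which bears C1 and C6, and partner B is `[O:8]=[C:2]([O:3][OH:5])C(F)(F)F`, which bears C2, O3, O5, O8 and H5. The whole change reads `CCS[CH:1]=[CH2:6].FC(F)(F)[C:2](=[O:8])[O:3][OH:5]>>CCS[C@@H:1]1[CH2:6][O:5]1.FC(F)(F)[C:2]([OH:8])=[O:3]`. O5 is the outer oxygen of the peroxy group. It has to end up bonded to both carbons of the double bond. That means the new bonds C6-O5 and C1-O5 form. O5-O3 breaks. H5 leaves O5 and ends on O8, the carbonyl oxygen. A three-membered ring is drawn in the product, next to a carboxylic acid.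

Now the forecaster's reasoning. The forecaster reasoned that the trifluoromethyl group would pull density out of the peroxy acid and would leave O5 strongly electrophilic. It reasoned that the ethylthio group would feed density into the double bond. A strong electrophile on a good nucleophile should give an easy climb, and the saddle point should come before much bonding has happened. The forecaster thought that positive character would sit best on C1, next to sulfur. The oxygen was expected to lean toward C6, so that C1-O5 would stay the longer contact. The forecaster assumed that the proton would move behind the oxygen, and it pictured H5 as still bound to O5 and only reaching toward O8. Long carbon-oxygen contacts and an untouched proton should make the transition state early.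

On to the optimised saddle point. I take the carbon next to sulfur. Its contact to oxygen comes out as C1-O5 at 2.39 Å at the transition state. The forecast of 2.30 Å for C1-O5 was 0.09 Å too short, which counts as a hit. I set the other carbon beside it: C1-O5 at the transition state, 2.39 Å, is longer than C6-O5, 2.07 Å. In the epoxide itself I find C6-O5 at 1.43 Å at the product end of the path and C1-O5 at 1.44 Å.

Next the proton. Where is H5? The geometry has H5-O8 at 1.81 Å at the transition state. The forecast of 1.65 Å for H5-O8 was 0.16 Å too short. On its old side, O5-H5 at the transition state, 0.99 Å, is shorter than H5-O8, 1.81 Å. The peroxide link goes from O5-O3 at 1.43 Å at the reactant end of the path to O5-O3 at 1.78 Å at the transition state.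

How far has each bond come? I need a convention: the charges are IAO charges and the bond orders are of Wiberg's kind, in the IAO basis, at B3LYP-D3(BJ)/def2-SVP. For the peroxide link, O5-O3 has made 42% of its change in bond order at the transition state. For the two carbon-oxygen contacts, C6-O5 has made 31% of its change in bond order, and C1-O5 has made 14% of its change in bond order. For the proton, H5-O8 has made 12% of its change in bond order, and O5-H5 has made 3% of its change in bond order. I want one figure for the lot: on average the several forming and breaking bonds stand at 21% of their change in bond order. That brings me to the position of the saddle point. The blind forecast that the transition state would be early holds: the transition state is early. About the course of the path, the path runs in two stages through a single transition state, with no minimum between them. Within it, along the path C6-O5 changes before C1-O5, and along the path O5-O3 changes before O5-H5.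

Which way does charge go? Partner A has given up 0.33 e of charge at the transition state. The orbitals are there too: the gap from the HOMO of partner A to the LUMO of partner B at B3LYP-D3(BJ)/def2-SVP, 4.2 eV, is smaller than the gap from the HOMO of partner B to the LUMO of partner A at B3LYP-D3(BJ)/def2-SVP, 8.7 eV.

Now energy. The convention comes once: unless something else is named, an energy here is a free energy (harmonic, 1 M) at ωB97M-V/def2-TZVP on geometries from B3LYP-D3(BJ)/def2-SVP in the gas phase, and a barrier is counted from the complex of the two partners. I ask what it costs to bend each molecule. The electronic distortion energy of partner B at B3LYP-D3(BJ)/def2-SVP in the gas phase, 20.6 kcal/mol, is larger than that of partner A, 1.3 kcal/mol. Against that stands an electronic interaction energy of -19.7 kcal/mol between the two distorted partners at the transition state at B3LYP-D3(BJ)/def2-SVP in the gas phase.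

The end point of the path gives a reaction energy in free energy (harmonic, 1 M) between the minima at the two ends of the path at ωB97M-V/def2-TZVP//B3LYP-D3(BJ)/def2-SVP in the gas phase that comes to -53.4 kcal/mol.

Then the climb. The functional of the geometry gives a 12.7 kcal/mol barrier in free energy (harmonic, 1 M) above the complex of the two partners at B3LYP-D3(BJ)/def2-SVP in the gas phase. A second functional yields a 24.0 kcal/mol barrier in free energy (harmonic, 1 M) above the complex of the two partners at M06-2X/def2-TZVP//B3LYP-D3(BJ)/def2-SVP in the gas phase. The reference value is a 20.7 kcal/mol barrier in free energy (harmonic, 1 M) above the complex of the two partners at ωB97M-V/def2-TZVP//B3LYP-D3(BJ)/def2-SVP in the gas phase. The blind forecast of 12.0 kcal/mol for the barrier in free energy (harmonic, 1 M) above the complex of the two partners at ωB97M-V/def2-TZVP//B3LYP-D3(BJ)/def2-SVP in the gas phase was 8.7 kcal/mol too low.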